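Student: When someone quotes the barrier of this cycloaddition, which number do they mean?

Tutor: Let us start from the drawing, `Fc1cccc([C:7]#[N+:6][O-:9])c1.C[C:4](F)=[CH2:5]>>C[C@:4]1(F)[O:9][N:6]=[C:7](c2cccc(F)c2)[CH2:5]1`. In the nitrile oxide `[O-:9][N+:6]#[C:7]c1cccc(F)c1`, C7 carries the fluorophenyl ring and is tied to N6, which bears O9 with its formal negative charge. In the alkene `[CH2:5]=[C:4](C)F`, C4 holds a methyl group and a fluorine, while C5 is a plain methylene end. C7-C5 forms and O9-C4 forms, so a five-membered ring closes in the product `C[C@@]1(F)CC(c2cccc(F)c2)=NO1`, with oxygen on the carbon that bears fluorine.

A forecaster who saw only these structures reasoned as follows. It thought that cycloadditions of this kind should climb moderately in the gas phase. It expected the two groups on C4 to get in the way of the incoming oxygen, which should add somewhat to the climb. For the reaction energy the forecaster reasoned that pi bonds would be exchanged for sigma bonds. It also expected an easy five-membered ring and a strong carbon-oxygen bond at the fluorinated carbon, so the product should lie well below the reactants.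

Now a convention is needed: what follows is electronic energy at ωB97M-V/def2-TZVP on geometries from B3LYP-D3(BJ)/def2-SVP in the gas phase wherever nothing else is named, with each barrier counted from the separated molecules. For this saddle point the calculation gives a 14.3 kcal/mol barrier in electronic energy above the separated molecules at ωB97M-V/def2-TZVP//B3LYP-D3(BJ)/def2-SVP in the gas phase. The blind forecast of 13.0 kcal/mol for the barrier in electronic energy above the separated molecules at ωB97M-V/def2-TZVP//B3LYP-D3(BJ)/def2-SVP in the gas phase came out 1.3 kcal/mol too low, which counts as a hit. On the energy of the whole step, the blind forecast of -45.0 kcal/mol for the reaction energy in electronic energy between the separate, relaxed molecules of the two sides at ωB97M-V/def2-TZVP//B3LYP-D3(BJ)/def2-SVP in the gas phase came out 13.3 kcal/mol too high.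

The next question is where the count begins. The two partners can settle into a complex on their way to the saddle point, and from there one finds a 17.9 kcal/mol barrier in electronic energy above the complex of the two partners at ωB97M-V/def2-TZVP//B3LYP-D3(BJ)/def2-SVP in the gas phase. At the level of the geometries, counted from the complex of the two partners the barrier in electronic energy at B3LYP-D3(BJ)/def2-SVP in the gas phase is 5.4 kcal/mol higher than counted from the separated molecules. One caution: in a basis of this size each partner borrows the other's basis functions once the two are close, which lowers the complex and the transition state by a few kcal/mol against the separated molecules (basis-set superposition).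

Then comes the level of theory, with the structures left untouched: with the saddle point and the minima on both sides kept as optimised at B3LYP-D3(BJ)/def2-SVP, the barrier in electronic energy above the separated molecules in the gas phase comes to 9.3 kcal/mol at B3LYP-D3(BJ)/def2-SVP, 16.9 kcal/mol at M06-2X/def2-TZVP, 9.8 kcal/mol at PBE0-D3(BJ)/def2-SVP and 14.3 kcal/mol at ωB97M-V/def2-TZVP. Put as shifts, set against B3LYP-D3(BJ)/def2-SVP, M06-2X/def2-TZVP//B3LYP-D3(BJ)/def2-SVP raises the barrier, counted from the separated molecules, by 7.6 kcal/mol, both in electronic energy in the gas phase. For the other functional, set against B3LYP-D3(BJ)/def2-SVP, PBE0-D3(BJ)/def2-SVP//B3LYP-D3(BJ)/def2-SVP moves the barrier, counted from the separated molecules, by 0.5 kcal/mol, which counts as about the same, both in electronic energy in the gas phase.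

Last come the media. With acetonitrile as a continuum, going from the gas phase to a conductor-like polarizable continuum model of acetonitrile at B3LYP-D3(BJ)/def2-SVP, in electronic energy, raises the barrier, counted from the separated molecules, by 1.1 kcal/mol. In the second model of the same solvent, going from the gas phase to the SMD (solvation model based on density) continuum model of acetonitrile at B3LYP-D3(BJ)/def2-SVP, in electronic energy, moves the barrier, counted from the separated molecules, by 0.7 kcal/mol, which counts as about the same. For toluene, going from the gas phase to a conductor-like polarizable continuum model of toluene at B3LYP-D3(BJ)/def2-SVP, in electronic energy, moves the barrier, counted from the separated molecules, by 0.6 kcal/mol, which counts as about the same.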